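`c1ccc([N+:7](=[CH2:4])[O-:9])cc1.CO[CH:8]=[CH2:2]>>CO[C@H:8]1[O:9][N:7](c2ccccc2)[CH2:4][CH2:2]1`

`c1ccc([N+:7](=[CH2:4])[O-:9])cc1.C[CH:8]=[CH2:2]>>C[C@@H:8]1[O:9][N:7](c2ccccc2)[CH2:4][CH2:2]1`

Read from left to right, both reactions drawn here are of one class: each is a 1,3-dipolar cycloaddition of a nitrone to an alkene.

Both reactions start from one nitrone. Its nitrogen N7 carries a phenyl ring, is double-bonded to the methylene carbon C4 and is single-bonded to the oxygen O9; N7 bears the formal positive charge and O9 the formal negative one. In both reactions the alkene has a terminal methylene carbon, C2, double-bonded to C8. Two bonds form in each reaction, C4-C2 and O9-C8, and no bond breaks. C4-N7 drops to a single bond, and C2-C8 drops to a single bond. The formal charges on N7 and O9 are absent from the drawn products. The one group that differs stands on C8. The methoxy member carries a methoxy group there, bound through its oxygen, and its alkene is methyl vinyl ether. The methyl member carries a methyl group there, and its alkene is propene. C8 is a reacting atom, one end of the new bond O9-C8, and the group is attached directly to it. Each product is an isoxazolidine, a saturated five-membered ring of O9, N7, C4, C2 and C8, with the phenyl ring on N7 and the varied group on C8.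

Both members' barriers are counted from the separated molecules; one set of geometries, from B3LYP-D3(BJ)/def2-SVP, serves both kinds of energy, and the harmonic frequencies come from there too; the level B3LYP-D3(BJ)/def2-SVP and the gas phase apply to every barrier here; at 1.0 kcal/mol or less a gap counts as too close to call; 298.15 K and 1 atm, ideal gas, are the conditions of the free energies; two freely moving molecules have become one body at the saddle point, which trades translation and rotation for vibration, and the free energy counts this trade where the electronic energy does not. The members are compared by their endo transition states, and the exo ones are left out. The methoxy member's barrier stands at 2.0 kcal/mol and the methyl member's at 4.5 kcal/mol in electronic energy; the gap is 2.5 kcal/mol, and the lower barrier is the methoxy member's. In free energy one finds a barrier of 15.6 kcal/mol for the methoxy member and of 18.5 kcal/mol for the methyl member; the methoxy member's is the lower by 2.9 kcal/mol. The barriers move by +13.6 kcal/mol for the methoxy member and by +14.0 kcal/mol for the methyl member between electronic energy and free energy; the gap, the methyl member's barrier less the methoxy member's, goes from +2.5 kcal/mol to +2.9 kcal/mol: a move of 0.4 kcal/mol. Taking the counted pairs of the class together, 211 pairs of 286 reactions, the same change of the kind of energy moves a barrier by 14.6 kcal/mol in the median and a pair's gap by 0.5 kcal/mol, sizes without sign; eight of ten gaps move by 0.8 kcal/mol or less; of the 136 pairs whose gap is called in electronic energy, the order in free energy is the same in 116, the reverse in none and too close to call in 20; the count takes in this pair too. As for a further pair of this class, what the gap is in electronic energy serves as the estimate in free energy, and eight of ten stay within 0.8 kcal/mol of that; a single barrier is another matter: its median move, 14.6 kcal/mol, is at least twice the gap's, 0.5 kcal/mol; what is counted is what the change of the kind of energy does to a pair's gap, not the error of the harmonic treatment. This pair's own move of the gap, 0.4 kcal/mol, lies within the 0.8 kcal/mol that covers eight cases of ten; and the order stands: the lower barrier is the methoxy member's in electronic energy and in free energy.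

How often such an estimate holds was counted on some computed cases of the class; for further cases it may hold less often.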